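Each of the two esters, `C[C:9](=[O:8])[O:6][CH2:1][CH2:5]OC(C)C` and `C[C:9](=[O:8])[O:6][CH2:1][CH2:5]c1ncco1`, has its acetate oxygen O6 on C1, and C1 is joined to C5, which bears H5. The reactions as drawn are `CC(C)O[CH2:5][CH2:1][O:6][C:9](C)=[O:8]>>C[C:9]([OH:8])=[O:6].CC(C)O[CH:5]=[CH2:1]` for the isopropoxy member and `C[C:9](=[O:8])[O:6][CH2:1][CH2:5]c1ncco1>>C[C:9]([OH:8])=[O:6].c1coc([CH:5]=[CH2:1])n1` for the oxazol-2-yl member. In both, H5-O8 forms, H5-C5 breaks, C1-O6 breaks, C5-C1 and C9-O6 rise to double bonds and C9-O8 drops to a single bond. At the transition state the reacting atoms form a ring of six atoms. The one change is the group on C5: an isopropoxy group bonded through its oxygen in one member, and in the other a ring of five atoms bonded through the carbon between the ring nitrogen and the ring oxygen. The changed group thus sits on an atom whose bond to H5 breaks, next to C1, whose bond to O6 breaks.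

From the structures the forecaster reasoned that a group on C5 should lower the barrier if it made H5 more acidic and delocalized the forming double bond. The forecaster reasoned that the oxazol-2-yl ring should withdraw electron density from C5 and accept developing negative charge. The forecaster thought that conjugation with the ring in the product should already be felt at the transition state. The forecaster expected the isopropoxy group to help the acidity of H5 by induction. It reasoned that the oxygen lone pair should oppose negative character at C5 and partly cancel that help. The forecaster expected the oxazol-2-yl member to have the lower barrier and guessed a gap between the two.

The level is ωB97M-V/def2-TZVP//B3LYP-D3(BJ)/def2-SVP in the gas phase and the energies are given in electronic energy, unless something else is named; a barrier is counted from the reactant at its lowest located minimum. The blind forecast that the oxazol-2-yl member would have the lower barrier holds: the barrier in electronic energy above the reactant at its lowest located minimum at ωB97M-V/def2-TZVP//B3LYP-D3(BJ)/def2-SVP in the gas phase for the isopropoxy member, 54.9 kcal/mol, is higher than that for the oxazol-2-yl member, 46.5 kcal/mol. As for the margin, the blind forecast of 2.5 kcal/mol for the gap by which the oxazol-2-yl member would lie below the other, both barriers taken in electronic energy above the reactant at its lowest located minimum at ωB97M-V/def2-TZVP//B3LYP-D3(BJ)/def2-SVP in the gas phase, came out 5.9 kcal/mol too small. Member against member, the barrier in electronic energy above the reactant at its lowest located minimum at ωB97M-V/def2-TZVP//B3LYP-D3(BJ)/def2-SVP in the gas phase of the isopropoxy member lies 8.4 kcal/mol above that of the oxazol-2-yl member.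

The two transition states now come into view, bond by bond. The bond orders are of Wiberg's kind, in the IAO basis, at B3LYP-D3(BJ)/def2-SVP. The group stands on C5. The next bond to ask about is H5-C5. The share of its change in bond order that H5-C5 has made at the transition state of the isopropoxy member, 51%, is smaller than that at the transition state of the oxazol-2-yl member, 64%. The new bond of that hydrogen is H5-O8. The share of its change in bond order that H5-O8 has made at the transition state of the isopropoxy member, 45%, is smaller than that at the transition state of the oxazol-2-yl member, 59%. The bond still to examine is C1-O6, at the carbon next to C5. The share of its change in bond order that C1-O6 has made at the transition state of the isopropoxy member, 62%, is larger than that at the transition state of the oxazol-2-yl member, 43%. Read within one member, at the transition state of the oxazol-2-yl member, C1-O6 is less advanced than H5-O8, and at the transition state of the oxazol-2-yl member, C1-O6 is less advanced than H5-C5. Viewed over the whole set of bonds, the two members are about the same in the mean share of their change in bond order that the three forming and breaking bonds have made and the synchronicity, all at the transition state. Along the reaction path, the transition state is central in both members.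

The step ends in `CC(=O)O` with `C=COC(C)C` in one member and `C=Cc1ncco1` in the other. The reaction energy in electronic energy between the separate, relaxed molecules of the two sides at ωB97M-V/def2-TZVP//B3LYP-D3(BJ)/def2-SVP in the gas phase for the oxazol-2-yl member, 16.1 kcal/mol, is higher than that for the isopropoxy member, 12.6 kcal/mol. A second reading of the two barriers comes next: the barrier in electronic energy above the reactant at its lowest located minimum at B3LYP-D3(BJ)/def2-SVP in the gas phase for the isopropoxy member, 50.7 kcal/mol, is higher than that for the oxazol-2-yl member, 42.9 kcal/mol.

What goes with the barrier in this pair at C1-O6?

In this pair the lower barrier in electronic energy above the reactant at its lowest located minimum at ωB97M-V/def2-TZVP//B3LYP-D3(BJ)/def2-SVP in the gas phase goes with the smaller share of its change in bond order that C1-O6 has made at the transition state.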